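`CC(C)(C)[C:5]#[N+:1][N-:6][CH:3]=[CH2:9]`

C5-C9 is the one new bond to make, and the reaction as drawn is `CC(C)(C)[C:5]#[N+:1][N-:6][CH:3]=[CH2:9]>>CC(C)(C)[C:5]1=[N:1][N:6]=[CH:3][CH2:9]1`. As drawn, from left to right, this step is a 1,5-electrocyclisation of an N-vinyl nitrile imine. On the left stands an open chain: a tert-butyl group on C5, a triple bond from C5 to N1, then N6, then a vinyl group made of C3 and C9. N1 carries a formal plus charge and N6 a formal minus charge. C3 bears one hydrogen and C9, the chain end, bears two. On the right stands a neutral five-membered ring of C5, N1, N6, C3 and C9. C5-C9 closes that ring, joining the carbon with the tert-butyl group to the methylene end. No bond breaks outright. C5-N1 is drawn triple on the left and double on the right. C3-C9 drops to a single bond, and N6-C3 rises to a double bond. By reaction energy is meant the difference between the reactant and the product, each at its lowest located minimum; the geometries come from B3LYP-D3(BJ)/def2-SVP and stay the same at both levels; the energies are electronic, in the gas phase. This step's reaction energy is -43.3 kcal/mol at M06-2X/def2-TZVP and -48.5 kcal/mol at ωB97M-V/def2-TZVP: a shift of -5.2 kcal/mol. In this class, with 133 steps counted, the same change of level shifts the reaction energy by -5.8 kcal/mol in the median, by -6.5 kcal/mol to -5.1 kcal/mol in eight of ten; this step, one of those counted, lies inside that span. For a further step of this class, the class's rule gives its reaction energy at ωB97M-V/def2-TZVP as the one at M06-2X/def2-TZVP less 5.8 kcal/mol, give or take 0.7 kcal/mol, that span's farthest reach from its median; it is the shift's spread that the margin measures: how near either level comes to the true value is another matter. On this step: -43.3 kcal/mol less 5.8 kcal/mol gives -49.1 kcal/mol; the value computed at ωB97M-V/def2-TZVP is -48.5 kcal/mol, 0.6 kcal/mol away, inside the margin.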